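`CO[C:5](=O)[C@@:7]1(C)[CH:8]=[CH:2][C:6](c2ccccn2)=[CH:3]1`

Two bonds have to change here, C5-C7 and C5-C8, and you can find both in the step as drawn: `CO[C:5](=O)[C@@:7]1(C)[CH:8]=[CH:2][C:6](c2ccccn2)=[CH:3]1>>CO[C:5](=O)[C@@H:8]1[C:7](C)=[CH:3][C:6](c2ccccn2)=[CH:2]1`. The step drawn here, read from left to right, is a [1,5]-sigmatropic shift of an acyl group around a cyclopentadiene ring.

What is the reactant? It is a five-membered carbon ring with two double bonds. Walk round it from the ring carbon that carries no hydrogen at the top of the drawing: C7, then C8, C2, C6, C3, and back to C7. You will see C8-C2 and C6-C3 drawn as the double bonds.

What does each ring atom carry? C7 bears a methyl group and a methyl ester group, and the carbonyl carbon of that ester is C5. So C7 has four carbon neighbours and is drawn as a stereocentre. C8, C2 and C3 each bear one hydrogen. C6 bears a pyridine ring, joined through the pyridine carbon next to the nitrogen. Note where that ring stands: C6 is bonded to C2 and C3, and it is a neighbour of neither C7 nor C8.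

Now, what happens to the ester group? C5-C7 breaks and C5-C8 forms in the same step, so the group passes from C7 to the adjacent ring atom C8. It keeps both of its oxygens and its methyl group on the way.

And what does the ring do? C7-C3 rises to a double bond and C2-C6 rises to a double bond. C8-C2 drops to a single bond, and C6-C3 drops to a single bond.

What do you have at the end? The product is again a five-membered carbon ring with two double bonds. In it, C8 bears the ester group and its hydrogen, and it is the stereocentre as drawn. C7 keeps its methyl group and now has no ester beside it. C6 keeps the pyridine ring.

How far have C5-C8 and C5-C7 come at the saddle point?

How far a bond has come means the share that it has made of its change in Wiberg bond order between the path's two ends; energies are electronic, at B3LYP-D3(BJ)/def2-SVP, in the gas phase, counted from the minimum at the reactant end of the path. The barrier comes to 28.9 kcal/mol, the reaction energy to -2.7 kcal/mol. The saddle point has C5-C8 at 1.90 Å (bond order 0.42) and C5-C7 at 1.91 Å (bond order 0.42). The 184 steps of its class, computed alike, have a median of 49% for how far the two forming and breaking bonds have come at the saddle point, and eight of ten lie between 48% and 52%; here it is 50% on the mean: this step lies inside that span. Cut in two at their median reaction energy, -2.7 kcal/mol, these steps stand so: the half with the lower reaction energies has its saddle points at a median of 49%, the other half at 50%: within a point of each other: in this class the two halves do not part; this step is of the half with the lower reaction energies. Its class beside two others computed alike, in the order of their median reaction energies; each gives that median and the median of how far the bonds have come at the saddle points: a Diels-Alder reaction with an alkyne as the dienophile, 78 steps: -54.9 kcal/mol, 29%; a transfer of two hydrogens from formic acid to an imine, drawn as one step, 109 steps: -19.2 kcal/mol, 49%; this step's class, 184 steps: -2.7 kcal/mol, 49%. Eight of ten or more of the steps of this step's class keep within 3 points of its median; allow for as much on a next step of the class.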